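The reaction as drawn is `C1N(CCN(C1)c1nc2c[c:9](cc(c2o1)OC)[Cl:2])C.c1cc[n-:3]c1>>c1c2c(c(OC)c[c:9]1-[n:3]1cccc1)oc(n2)N1CCN(CC1)C.[Cl-:2]`. In the substrate C9 carries Cl2, and both ring neighbours of C9 carry hydrogen. The methoxy group is separated from C9 by one of those ring carbons. The other neighbour of C9 is bonded to the fusion carbon that bears the nitrogen of the fused ring. The pyrrolide is a five-membered ring. Its formal negative charge stands on N3, and N3 carries no hydrogen. Between the two sides of the equation, C9-N3 forms and C9-Cl2 breaks.

The drawing shows an attack by an anionic nucleophile on a halogen-bearing aromatic carbon.

How high is the saddle point of this step? And what does that height depend on: which kind of energy, and which zero? A number means nothing until those are named. Here the measure is gas-phase electronic energy, from the isolated molecules, unless said otherwise. The neural network potential OrbMol v2 produced structures and energies.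

In the calculation this step has a 10.1 kcal/mol barrier in electronic energy above the separated molecules. Is a bare electronic energy the right quantity to quote, though? What becomes of the number once vibrations and the standard state enter? One term needs explaining here. The treatment of low modes after Grimme places each vibration's entropy between that of a harmonic oscillator and that of a free rotor, the softer the vibration the closer to the rotor, while zero-point energy and enthalpy stay harmonic. The barrier from the isolated molecules goes up by 13.4 kcal/mol once free energy (298 K, 1 atm, Grimme's treatment of low modes) replaces electronic energy. The computed step then carries a 23.5 kcal/mol barrier in free energy above the isolated molecules. The barrier rests on a single starting conformer.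

A sceptic has one question left. Does the count begin with the two molecules apart, or with the two partners bound to each other? From the complex of the two partners the electronic barrier is 25.7 kcal/mol higher than from the isolated molecules. The saddle point then carries a 35.8 kcal/mol barrier in electronic energy above the complex of both partners. The free-energy counterpart is a 35.7 kcal/mol barrier in free energy above the complex of the two partners.

What does the step deliver? The computation gives a -30.3 kcal/mol reaction energy in electronic energy between the minima at either end, with the products together as one complex (a count from the complex of the reactants, not from the isolated molecules). The potential was built to copy ωB97M-V in def2-TZVPD. To match DFT on similar steps, the energy of the saddle point was lowered by three tenths of a kcal/mol.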